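`[CH:9]#[N+:7][CH2-:2].COC(=O)[CH:3]=[CH2:6]`

We have two bonds to make on this board, C9-C3 and C2-C6, and C3-C6 drops to a single bond. Let us write the reaction as drawn: `[CH:9]#[N+:7][CH2-:2].COC(=O)[CH:3]=[CH2:6]>>COC(=O)[C@@H:3]1[CH:9]=[N:7][CH2:2][CH2:6]1`. As drawn, from left to right, this step is a 1,3-dipolar cycloaddition of a nitrile ylide to an alkene.

Take the molecule on the left atom by atom, `[CH:9]#[N+:7][CH2-:2]`. It is a chain of three heavy atoms. C9 is the carbon at one end, carrying one hydrogen and joined by a triple bond to N7. N7 stands in the middle and carries the formal positive charge. C2 is the methylene end on the other side of N7, and it carries the formal negative charge. So the two carbons that have to bond sit at the two ends of this chain.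

Now the molecule on the right, `COC(=O)[CH:3]=[CH2:6]`. Its double bond runs between C3 and C6. C3 carries one hydrogen and the ester group, and C6 is a methylene end.

The product, `COC(=O)[C@@H:3]1[CH:9]=[N:7][CH2:2][CH2:6]1`, is drawn with a five-membered ring. Going round it we meet C3, C9, N7, C2 and C6. The ester group stays on C3, C9 and N7 are joined by a double bond in the ring, and the formal charges on N7 and C2 are gone.

Now we follow the path, and two conventions go on the board. Let us agree that unless something else is named, an energy here is an electronic energy at B3LYP-D3(BJ)/def2-SVP in the gas phase and a barrier is counted from the complex of the two partners. Likewise, the bond orders are of Wiberg's kind, in the IAO basis.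

Our eye goes to C9 and C3, and to C2 and C6: at 25% of the stretch of the path in which the bonds change, the electronic energy at B3LYP-D3(BJ)/def2-SVP in the gas phase is 4.7 kcal/mol above the complex of the two partners, with C9-C3 at 2.59 Å (bond order 0.13), C2-C6 at 2.50 Å (0.18).

Where does the transition state lie? The transition state comes at 33% of the stretch of the path in which the bonds change.

How high does that saddle point stand? The calculation gives a barrier that comes to 5.2 kcal/mol in electronic energy above the complex of the two partners at B3LYP-D3(BJ)/def2-SVP in the gas phase. Beside it stands a barrier that comes to 6.4 kcal/mol in electronic energy above the complex of the two partners at ωB97M-V/def2-TZVP//B3LYP-D3(BJ)/def2-SVP in the gas phase.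

The transition state is s-cis: the carbonyl group on C3 has its oxygen on the same side of its bond to C3 as the double bond C3-C6.

And how far have the forming bonds changed at that saddle point? At the transition state the two forming bonds stand, on average, at 23% of their change in bond order; under 40% counts as early and over 60% as late, so it is early; the per cent of the stretch measures something else, the place on the way.

The path runs in one stage.

We turn once more to C9-C3 and C2-C6: at 98% of the stretch of the path in which the bonds change, the electronic energy at B3LYP-D3(BJ)/def2-SVP in the gas phase is 54.7 kcal/mol below the complex of the two partners, with C9-C3 at 1.72 Å (bond order 0.88), C2-C6 at 1.60 Å (0.97). The path goes on beyond the point at 98% of that stretch: the energy there is still 8.8 kcal/mol above the minimum at the product end of the path. The step carries a -63.5 kcal/mol reaction energy in electronic energy between the minima at the two ends of the path at B3LYP-D3(BJ)/def2-SVP in the gas phase. With the geometries unchanged, a better level, ωB97M-V/def2-TZVP, gives this step a reaction energy of -71.1 kcal/mol.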